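Bonds to make and break in `C[C:1](=[CH2:3])[CH-:7][N+:5]#[C:9]c1ccco1>>C[C:1]1=[CH:7][N:5]=[C:9](c2ccco2)[CH2:3]1`: C9-C3 forms, between the carbon of the triple bond and the methylene end of the alkene, and no bond breaks outright. The reactant is an open chain, neutral overall, with formal charges on two neighbouring atoms: minus on C7, plus on N5. Its backbone runs C3, C1, C7, N5, C9. C3 is a terminal methylene carbon, double-bonded to C1. C1 carries a methyl group and C7 carries one hydrogen. N5 is triply bonded to C9, and C9 carries a furan ring, joined through the ring carbon next to the ring oxygen. As the two chain ends meet, C9-C3 closes, C1-C3 drops to a single bond and C7-C1 rises to a double bond. The triple bond at the nitrogen becomes a double bond, and both formal charges disappear. What is new in the product is a ring of five atoms, one of them nitrogen. C9 is now an imine carbon, C3 a saturated ring carbon, and C7 an alkene carbon of the ring.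

A card (a summary in numbers, counted over reactions of one class) of this reaction's class rests on 53 reactions that we have computed ourselves; each is, as drawn, a 1,5-electrocyclisation of a C-vinyl nitrile ylide; they all start from a nitrile ylide with a prop-1-en-2-yl group on the carbanion carbon and a carbon group on the nitrile carbon, a C-vinyl nitrile ylide with methyl on the nitrile carbon and a group on the inner carbon of the vinyl group or a C-vinyl nitrile ylide with a para-substituted phenyl ring on the nitrile carbon. All energies here are electronic, at ωB97M-V/def2-TZVP//B3LYP-D3(BJ)/def2-SVP in the gas phase, and a barrier is measured from the minimum at the reactant end of the path. With 9.9 kcal/mol as their median, eight of ten of the card's barriers fall between 9.1 kcal/mol and 10.8 kcal/mol. For a member left out, the estimate by the others' median lies 0.6 kcal/mol from its calculated barrier on the mean; it comes within two kcal/mol for 100% of the members. The card's estimate for this reaction, made without it, comes to 9.9 kcal/mol. Computed for this reaction itself, the barrier is 9.2 kcal/mol. That lies at the lower edge of the span of the card's middle eight tenths, within 0.1 kcal/mol of that end. The estimate is 0.7 kcal/mol too high; this miss is about as large as the card's mean error, 0.6 kcal/mol. At the saddle point, for C9-C3 the card's middle eight tenths run from 2.43 Å to 2.46 Å, the card's estimate is 2.45 Å, the calculated length 2.42 Å.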